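On seeing `C[N-:8][N+:9]#[C:3]C(F)(F)F.CCC[C:6](C)=[CH2:7]>>CCC[C@:6]1(C)[C:3](C(F)(F)F)=[N:9][N:8](C)[CH2:7]1`, the forecaster thought of the trifluoromethyl group on C3 and expected it to pull electron density out of the dipole. The forecaster reasoned that this pull should make C3 the more electrophilic end.

As drawn, from left to right, this step is a 1,3-dipolar cycloaddition of a nitrile imine to an alkene. Partner A is `C[N-:8][N+:9]#[C:3]C(F)(F)F`, which bears C3, N8 and N9, and partner B is `[CH2:7]=[C:6](C)CCC`, which bears C6 and C7. In partner A, the chain runs from the methyl group on N8 through N9 to C3, which bears the trifluoromethyl group. In partner B, C6 bears a methyl group and a propyl group, and C7 is a methylene end joined to C6 by a double bond. The bonds that form are C3-C6 and N8-C7. They close a five-membered ring of C3, N9, N8, C7 and C6, and C6-C7 drops to a single bond while C3-N9 drops from a triple to a double bond.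

Which ends meet? The forecaster reasoned that the two alkyl groups on C6 should push density into the double bond and make C7 the more nucleophilic, more exposed end. It expected the natural electronic match to pair C3 with C7. The path as drawn would pair C3 with C6 instead, and the forecaster judged that this mismatch should raise the barrier. It argued that a quaternary centre built beside the trifluoromethyl group should add to that cost.

How should the two new bonds look at the saddle point? The forecaster reasoned that C3 should meet resistance on its way to the substituted C6. It expected N8-C7 to be well on its way and C3-C6 to stay long, with N8-C7 the shorter of the two.

And how far along the path should that point lie? The forecaster argued that turning pi bonds into two sigma bonds and a stable ring should release a great deal of energy. It expected an early transition state with both forming bonds still distant from their final lengths.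

Now the calculation. Is there a single passage from the two partners to the ring? The path has a single stage, and the transition state carries a single imaginary frequency of 297i cm-1. The motion across the saddle divides between the two new bonds: C3-C6 makes up 56% of the stretching of the two forming bonds in the imaginary mode, and N8-C7 makes up 44% of the stretching of the two forming bonds in the imaginary mode.

How long are these bonds at that point? The optimised structure has a C3-C6 distance of 2.36 Å at the transition state. The forecast of 2.45 Å for C3-C6 turned out 0.09 Å too long, which counts as a hit. On the methylene side stands an N8-C7 distance of 2.43 Å. The forecast of 2.20 Å for N8-C7 turned out 0.23 Å too short. The guess that N8-C7 would be the shorter of the two bonds at the transition state did not hold. The ring closes on a C3-C6 distance of 1.53 Å at the product end of the path and an N8-C7 distance of 1.46 Å.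

How far have the bonds come? Bond orders are Wiberg bond orders in the IAO basis and charges are IAO charges, at B3LYP-D3(BJ)/def2-SVP. The bond order of C3-C6 at the transition state, 0.23, and that of N8-C7, 0.21, are about the same. The bonds already present in the partners carry C6-C7 with a bond order of 1.66 at the transition state, C3-N9 with a bond order of 1.99 and N8-N9 with a bond order of 1.52. The pair of forming bonds shows a synchronicity of 0.95 at the transition state. On average the two forming bonds stand at 23% of their change in bond order at the transition state. The blind forecast that the transition state would be early holds: this is an early transition state.

What does it cost to bring the partners into this shape, and what comes back? The setting, unless another is named: electronic energy, ωB97M-V/def2-TZVP//B3LYP-D3(BJ)/def2-SVP, the gas phase, with a barrier measured from the complex of the two partners. Partner A takes 11.7 kcal/mol of electronic energy to distort partner A into its transition-state shape at B3LYP-D3(BJ)/def2-SVP in the gas phase. Partner B takes 5.3 kcal/mol of electronic energy to distort partner B into its transition-state shape at B3LYP-D3(BJ)/def2-SVP in the gas phase. Once distorted, the two partners meet with an electronic interaction energy of -13.5 kcal/mol between the two distorted partners at the transition state at B3LYP-D3(BJ)/def2-SVP in the gas phase. On the orbital side, the gap from the HOMO of partner A to the LUMO of partner B at B3LYP-D3(BJ)/def2-SVP, 7.5 eV, is larger than the gap from the HOMO of partner B to the LUMO of partner A at B3LYP-D3(BJ)/def2-SVP, 5.2 eV.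

That leaves the energy of the step. The step as drawn comes with a reaction energy that comes to -68.5 kcal/mol in electronic energy between the minima at the two ends of the path at ωB97M-V/def2-TZVP//B3LYP-D3(BJ)/def2-SVP in the gas phase. For the climb to the saddle point, the calculation gives a barrier that comes to 13.2 kcal/mol in electronic energy above the complex of the two partners at ωB97M-V/def2-TZVP//B3LYP-D3(BJ)/def2-SVP in the gas phase. The blind forecast of 15.0 kcal/mol for the barrier in electronic energy above the complex of the two partners at ωB97M-V/def2-TZVP//B3LYP-D3(BJ)/def2-SVP in the gas phase turned out 1.8 kcal/mol too high, which counts as a hit.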